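In `C=C/[CH:2]=[N+:6](/C)[CH2-:1].O=C[CH:8]=[CH2:4]>>C=C[C@@H:2]1[N:6](C)[CH2:1][C@H:8](C=O)[CH2:4]1`, a vinyl group sits on C2, a methyl group sits on N6, and C1 is a bare methylene end that carries the formal negative charge beside the formally positive N6. On the other molecule, C8 bears a formyl group and C4 is a terminal methylene with only hydrogens on it. Partner A is `C=C/[CH:2]=[N+:6](\[CH2-:1])C`, which bears C1, C2 and N6, and partner B is `[CH2:4]=[CH:8]C=O`, which bears C4 and C8. As drawn, from left to right, this step is a 1,3-dipolar cycloaddition of an azomethine ylide to an alkene. Two bonds form, C2-C4 and C1-C8, joining the ends of partner A to the two alkene carbons of partner B. C2-N6 drops to a single bond and C4-C8 drops to a single bond, while the vinyl, methyl and formyl groups stay where they are as substituents. The product is a five-membered ring that runs through C2, N6, C1, C8 and C4, with the vinyl group on C2 next to the nitrogen and the formyl group on C8.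

What could one say from these structures alone? From the structures one would expect the contact at C4 to be the more advanced, with C2-C4 shorter and further along than C1-C8. The forecaster reasoned that C1-C8 would trail because a formyl-bearing C8 would be the less electrophilic carbon. The forecaster judged that the vinyl group would delocalise the ylide and slightly raise the barrier, and that the regiochemistry would be mismatched.

Now the transition state itself. The optimised structure is exo, with the formyl group s-trans to the reacting C4-C8 double bond, and its reacting atoms form a ring of five atoms. This saddle point has a single imaginary frequency of 264i cm-1. Along the two forming bonds it shows 2.36 Å for C2-C4 and 2.51 Å for C1-C8 at the transition state. The forecast of 2.18 Å for C2-C4 proved 0.18 Å too short. On the second new bond, the forecast of 2.45 Å for C1-C8 proved 0.06 Å too short, which counts as a hit. For comparison, the finished bonds appear as C2-C4 at 1.55 Å at the product end of the path and C1-C8 at 1.54 Å.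

How far have the bonds come at the saddle point? The bond orders are of Wiberg's kind, in the IAO basis and the charges are IAO charges, at B3LYP-D3(BJ)/def2-SVP. The two forming bonds carry a C2-C4 bond order of 0.30 at the transition state and a C1-C8 bond order of 0.21. The bonds already present in the partners carry a C2-N6 bond order of 1.23, a C4-C8 bond order of 1.56 and an N6-C1 bond order of 1.38. Expressed as progress, on average the two forming bonds stand at 21% of their change in bond order. The transition state is early, and the path has a single stage. The blind forecast that C2-C4 would be further along than C1-C8 at the transition state has the numbers leaning in its favour: they put C2-C4 ahead, though not by enough on every measure for a firm call.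

Which partner gives up charge on the way to this point? Partner A has given up 0.23 e of charge at the transition state, and partner B has taken up 0.23 e of charge at the transition state.

The energies now enter. Unless something else is named, barriers are counted from the separated molecules and given in electronic energy, in the gas phase, at ωB97X-D/def2-TZVP//B3LYP-D3(BJ)/def2-SVP. What does it cost to bend each partner into its transition-state shape? The electronic distortion energy of partner B at B3LYP-D3(BJ)/def2-SVP in the gas phase, 4.0 kcal/mol, is smaller than that of partner A, 7.6 kcal/mol. Set against that cost is an electronic interaction energy of -19.2 kcal/mol between the two distorted partners at the transition state at B3LYP-D3(BJ)/def2-SVP in the gas phase.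

How high, then, is the saddle point? The calculation arrives at a barrier that comes to -4.1 kcal/mol above the separated molecules, in electronic energy at ωB97X-D/def2-TZVP//B3LYP-D3(BJ)/def2-SVP in the gas phase. Beside it stands a barrier that comes to 2.8 kcal/mol above the complex of the two partners, in electronic energy at ωB97X-D/def2-TZVP//B3LYP-D3(BJ)/def2-SVP in the gas phase. Counted from the separated molecules this barrier is negative: the two first bind to a complex 6.9 kcal/mol below them, and the saddle point still lies below where they started. The blind forecast of 13.0 kcal/mol for the barrier in electronic energy above the separated molecules at ωB97X-D/def2-TZVP//B3LYP-D3(BJ)/def2-SVP in the gas phase proved 17.1 kcal/mol too high. Where does the step end? The ring closes with a reaction energy that comes to -64.8 kcal/mol between the separate, relaxed molecules of the two sides, in electronic energy at ωB97X-D/def2-TZVP//B3LYP-D3(BJ)/def2-SVP in the gas phase.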